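The bonds you have to make and break in this step can all be read from the labels of the reaction as drawn: `CN(C=O)[C:2](O)([OH:9])[CH3:7]>>CN(C=O)[C:2](O)=[O:9].[CH4:7]`. By its class are meant the steps of two public data sets, computed anew, that share its pattern of bonds formed, broken and changed in order between the same elements. Which bonds are they here? C7-H9 forms, O9-H9 breaks and C2-C7 breaks: one bond made, two bonds broken. There is one change more for you to note: C2-O9 rises to a double bond.

Now look at the reactant, `CN(C=O)[C:2]([CH3:7])(O)[OH:9]`. What does C2 carry? It has four neighbours, all on single bonds: the hydroxyl oxygen O9 with its hydrogen H9, a second hydroxyl group, the methyl carbon C7 and a nitrogen. That nitrogen bears a methyl group and a formyl group of its own. You will find the second hydroxyl group, the nitrogen and its two groups drawn the same way on the product side, and none of their bonds stands among the changes.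

Where does H9 end up? It passes from O9 to C7, the very carbon that parts from C2. C7 brought three hydrogens with it, H9 is its fourth, and you have methane, `[CH4:7]`. The other product is `CN(C=O)[C:2](=[O:9])O`, a carbamic acid: what is new in it is the double bond C2-O9, and C2 now has three neighbours. At the saddle point the reacting atoms form a ring of four atoms: C2, O9, H9 and C7.

Gas phase, electronic energies, barriers from the minimum at the reactant end of the path; the geometries come from B3LYP-D3(BJ)/def2-SVP. This step's barrier is 71.3 kcal/mol at M06-2X/def2-TZVP and 70.5 kcal/mol at ωB97M-V/def2-TZVP: it moves by -0.8 kcal/mol. Over 194 steps of the class, computed alike, that change has a median of -0.3 kcal/mol; its middle eight tenths run from -1.2 kcal/mol to 0.0 kcal/mol: this step lies inside that span. The class's median move, -0.3 kcal/mol, is small: what counts on a next step of this class computed alike is the allowance: the barrier at M06-2X/def2-TZVP with the median added came within 0.9 kcal/mol of the barrier at ωB97M-V/def2-TZVP in eight of ten or more of these steps. For this step the sum is 71.0 kcal/mol and the barrier at ωB97M-V/def2-TZVP 70.5 kcal/mol: 0.5 kcal/mol apart, within the allowance; taken as it is, the barrier at M06-2X/def2-TZVP misses that at ωB97M-V/def2-TZVP by 0.8 kcal/mol; this step is itself among the 194 steps counted.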